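The question: which bonds have to be made and broken in `C[O:8][CH2:6][C:7](N)(N)[CH2:9]O>>C[O:8][C:7](N)(N)[CH2:6][CH2:9]O`, and what barrier does the step carry in the calculation? In this step a carbon-carbon bond forms, a carbon-oxygen bond forms, a carbon-carbon bond breaks and a carbon-oxygen bond breaks; the steps of its class, steps that start from one molecule, taken from two public data sets and computed anew, all share this pattern of bonds between the same elements. Membership goes by the changing bonds and by which of them share an atom, not by what else the molecule bears; the largest member has 10 non-hydrogen atoms. C6-C9 and C7-O8 have to be made, and C7-C9 and C6-O8 have to be broken. The reactant is an open chain with no ring. C7 carries two amino groups and is bonded to the methylene carbons C6 and C9, and it bears no hydrogen. C6 bears O8, the oxygen of a methoxy group. C9 bears a hydroxyl group. At the saddle point C6, C7, O8 and C9 form a ring of four atoms. In the product, C7 bears O8 beside its two amino groups, which places the methoxy group on the carbon with both amino groups. C6 is now a methylene carbon between C7 and C9, and C9 is the methylene carbon that carries the hydroxyl group at the end of the chain. Gas phase, electronic energies, barriers from the minimum at the reactant end of the path; the geometries come from B3LYP-D3(BJ)/def2-SVP. 80.5 kcal/mol at B3LYP/def2-SVP, 79.5 kcal/mol at B3LYP-D3(BJ)/def2-SVP: this step's barrier moves by -1.0 kcal/mol between the two. In its class, 95 steps computed alike, the same change comes to -0.6 kcal/mol in the median and to between -1.2 kcal/mol and 0.0 kcal/mol in eight of ten: this step lies inside that span. Take the barrier at B3LYP/def2-SVP of a next step computed alike and add the median of its class; the barrier at B3LYP-D3(BJ)/def2-SVP should lie within 0.6 kcal/mol of that: in the class itself that held for eight of ten or more of the steps. 1.0 kcal/mol is this step's miss with nothing added, 0.4 kcal/mol its miss with the median added (80.5 kcal/mol gives 79.9 kcal/mol, against 79.5 kcal/mol at B3LYP-D3(BJ)/def2-SVP); the second is within the allowance. The 95 steps counted include this step.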